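`C[N+:1]([B-:8](F)(F)[CH2:3][C:4](c1ccco1)=[CH2:5])=[CH2:6]>>C[N:1]([B:8](F)F)[CH2:6][CH2:5][C:4](c1ccco1)=[CH2:3]`

`C[C:4](=[CH2:5])[CH2:3][B-:8](F)(F)[N+:1](C)=[CH2:6]>>C[C:4]([CH2:5][CH2:6][N:1](C)[B:8](F)F)=[CH2:3]`

The two reactions shown share their class: either one, taken from left to right as drawn, is a transfer of the allyl group from boron to the imine carbon within the adduct of an allylborane with an imine, over a ring of six, giving an aminoborane.

The 2-furyl member and the methyl member share one framework of six reacting atoms: N1, B8, C3, C4, C5 and C6. On the left-hand side of each stands a single molecule. Its nitrogen N1 carries a positive formal charge, a methyl group, a double bond to the methylene carbon C6 and a single bond to B8. Boron B8 carries a negative formal charge, two fluorine atoms and the allyl carbon C3. C3 is joined to C4, which has a double bond to the terminal methylene carbon C5. On the right-hand side of each stands a single neutral molecule, in which N1 is bound to its methyl group, to B8 and to C6. C6 is bonded to C5, C5 to C4, and C4 has a double bond to the terminal carbon C3. The new bond is C5-C6, and C3-B8 is lost. C4-C3 rises to a double bond, while C5-C4 and N1-C6 each drop to a single bond. The one group changed is the group on C4: 2-furyl in the 2-furyl member, methyl in the methyl member. On both sides it sits directly on C4, an atom whose bonds change.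

Right-hand side less left-hand side, taken between the reactant and the product, each at its lowest located minimum: that is either member's reaction energy; lower means further towards the negative; at 1.0 kcal/mol or less apart, two reaction energies are too close to call; structures are not part of the comparison: reactants and products are those of B3LYP-D3(BJ)/def2-SVP, and so are the harmonic frequencies; the four reaction energies are computed at B3LYP-D3(BJ)/def2-SVP for the gas phase; free energy is meant at 298.15 K, with each molecule as an ideal gas at 1 atm.

The 2-furyl member's reaction energy in electronic energy amounts to -23.4 kcal/mol, the methyl member's to -23.5 kcal/mol; the two differ by 0.1 kcal/mol: too close to call.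

The 2-furyl member has a reaction energy of -21.2 kcal/mol in free energy, the methyl member one of -22.4 kcal/mol: the methyl member is lower in reaction energy by 1.2 kcal/mol.

The methyl member's reaction energy less the 2-furyl member's equals the energy of an exchange on paper, in which the methyl member's reaction runs forwards and the 2-furyl member's backwards.

Between electronic energy and free energy the shifts in reaction energy are +2.2 kcal/mol for the 2-furyl member, +1.1 kcal/mol for the methyl member; the difference reads -0.1 kcal/mol in electronic energy and -1.2 kcal/mol in free energy and so changes by 1.1 kcal/mol.

For 182 counted pairs from 134 reactions of the class, by size, reaction energies shift by 1.7 kcal/mol in the median and differences change by 0.5 kcal/mol; eight in ten differences change by no more than 0.9 kcal/mol; 102 pairs can be ranked in electronic energy, and in free energy the ranking is unchanged in 87, reversed in none and lost, as too close, in 15; this pair was itself counted for the class.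

Given a further pair from this class, no correction is applied: the difference in electronic energy is taken over in free energy, and eight times out of ten that misses by 0.9 kcal/mol or less; the lower member stays the lower in 87 of 102 pairs that can be ranked; a difference changes by 0.5 kcal/mol in the median, a reaction energy on its own shifts by 1.7 kcal/mol: at least twice as much; the 0.9 kcal/mol reflects how the differences scatter, not how accurate the harmonic treatment is.

This pair: a change of 1.1 kcal/mol in the difference, outside the 0.9 kcal/mol that covers eight pairs in ten; the call is too close in electronic energy; in free energy the lower reaction energy belongs to the methyl member.

How often such an estimate holds was counted on some computed cases of the class; for further cases it may hold less often.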